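Where on its path does the saddle point of the step `CCC(=O)[C:4](/[CH:5]=[CH:8]\[CH:7]=[CH2:10])=[C:9]=[O:2]>>CCC(=O)[C:4]1=[CH:5][CH:8]=[CH:7][CH2:10][C:9]1=[O:2]` lie, and how does that position stand among the steps of its class?

One bond has to be made, C9-C10, and none has to be broken outright. The remaining changes are changes of order along the chain: C4-C5 rises to a double bond, C8-C7 rises to a double bond, C9-C4 drops to a single bond, C5-C8 drops to a single bond, and C7-C10 drops to a single bond.

The step drawn here, read from left to right, is a six-electron ring closure of a dienylketene to a cyclohexa-2,4-dienone.

The reactant is a ketene. C9 is double-bonded to C4 and to O2, and it carries no hydrogen. From C4 an open chain runs through C5, C8 and C7 to C10, with double bonds at C5-C8 and C7-C10 and a single bond at C8-C7. Across the C5-C8 double bond, C4 and C7 are drawn cis to each other. C5, C8 and C7 each carry one hydrogen, and C10 is a methylene end with two hydrogens and no other group.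

The two atoms that close the ring are therefore C9, the ketene carbon, and C10, the methylene end. Next to C9 stands C4, which carries the one substituent on the reacting atoms, a propanoyl group bonded through its carbonyl carbon. A second carbonyl group thus stands right beside the ketene unit. The neighbour of C10 is C7, which bears just its hydrogen.

The product is an isomer of the reactant and holds a ring of six atoms: C4, C5, C8, C7, C10 and C9. C9 is now the ring carbonyl carbon, and C9-O2 is drawn double on both sides of the arrow. C10 is a ring methylene between C9 and C7, and it carries the same two hydrogens as in the reactant. The ring double bonds lie at C4-C5 and C8-C7, joined by the single bond C5-C8. C4 keeps the propanoyl group and so stands between two carbonyl groups, the ring one at C9 and the one of the side chain.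

A bond's progress is the share made of its change in Wiberg bond order from end to end of the path; the energies, electronic, in the gas phase, at B3LYP-D3(BJ)/def2-SVP, count from the minimum at the reactant end of the path. This step's barrier is 6.8 kcal/mol and its reaction energy -26.1 kcal/mol. The saddle point in numbers: C9-C10 2.19 Å (bond order 0.30). There the forming bond has come 29% of its way; in its class, 94 steps computed alike, the median is 28% and eight of ten lie between 25% and 29%: this step lies at the upper edge of that span. Halved at the median of their reaction energies, -28.2 kcal/mol, these steps show a median of 27% at the saddle points of the more downhill half and of 28% in the other half: in this class the two halves do not part clearly; this step is of the less downhill half. Its class beside two others computed alike, in the order of their median reaction energies; each gives that median and the median of how far the bonds have come at the saddle points: a Curtius rearrangement, 165 steps: -47.7 kcal/mol, 35%; this step's class, 94 steps: -28.2 kcal/mol, 28%; a loss of carbon dioxide from a 1,3,4-oxathiazol-2-one to a nitrile sulfide, 44 steps: +8.6 kcal/mol, 62%. At the more reliable ωB97M-V/def2-TZVP the median reaction energy for the Curtius rearrangement would be about -56 kcal/mol in place of -47.7 kcal/mol. At ωB97M-V/def2-TZVP the median reaction energy for the loss of carbon dioxide from a 1,3,4-oxathiazol-2-one to a nitrile sulfide would be about +18 kcal/mol in place of +8.6 kcal/mol.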